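One group is swapped and nothing else: the cyclobutyl member `C=C/C=C\C=C/CC1CCC1` becomes the 1,3-dioxolan-2-yl member `C=C/C=C\C=C/CC1OCCO1`. The cyclobutyl ring has four carbons; the 1,3-dioxolan-2-yl ring has five atoms, two of them oxygen. The step, written out for the cyclobutyl member, is `C=C/[CH:5]=[CH:2]\[CH:8]=[CH:3]/[CH2:7]C1CCC1>>C=C[CH2:5]/[CH:2]=[CH:8]\[CH:3]=[CH:7]\C1CCC1`. H7-C7 breaks and H7-C5 forms in the same step, in both members. The varied group stands directly on C7, the carbon that gives up H7. C5, the carbon that takes up H7, bears no part of the varied group.

What has to be known before anything is said about this group? Does the swap touch the barrier at all, and by how much? What do the two bonds that change look like at each transition state? Here the level is ωB97M-V/def2-TZVP//B3LYP-D3(BJ)/def2-SVP in the gas phase, energies are told in electronic energy and a barrier is measured from the reactant at its lowest located minimum, save where something else is named. On the barrier itself, going from the cyclobutyl member to the 1,3-dioxolan-2-yl member raises the barrier in electronic energy above the reactant at its lowest located minimum at ωB97M-V/def2-TZVP//B3LYP-D3(BJ)/def2-SVP in the gas phase by 1.2 kcal/mol, from 41.9 kcal/mol to 43.1 kcal/mol.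

A barrier leaves the geometry open. The group sits on C7, and the next bond to ask about is H7-C7. How long is it at the saddle point, and how does it stand beside H7-C5? In the optimised structures, H7-C7 at the transition state of the cyclobutyl member, 1.43 Å, is shorter than H7-C5, 1.49 Å. For the second ring, H7-C7 at the transition state of the 1,3-dioxolan-2-yl member, 1.42 Å, is shorter than H7-C5, 1.47 Å.

Distances give geometry, and the bonds themselves need a second measure. By bond order is meant the Wiberg bond order in the IAO basis, at B3LYP-D3(BJ)/def2-SVP. How far has each of the two bonds changed, and does either member stand apart? Set side by side, the two members are about the same in the H7-C5 distance, the H7-C7 distance, the share of its change in bond order that H7-C5 has made and the share of its change in bond order that H7-C7 has made, all at the transition state. Looking inside the second member alone, H7-C7 and H7-C5 are about equally far along at the transition state of the 1,3-dioxolan-2-yl member. Where on the path does the saddle point lie? In the calculation, the transition state is central in both members.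

Then the end of the step: where does the product lie relative to the reactant in each member? The reaction energy in electronic energy between the reactant and the product, each at its lowest located minimum at ωB97M-V/def2-TZVP//B3LYP-D3(BJ)/def2-SVP in the gas phase for the cyclobutyl member, 2.6 kcal/mol, is lower than that for the 1,3-dioxolan-2-yl member, 4.8 kcal/mol.

One check remains: how do the two barriers stand at the geometry's own level? The barrier in electronic energy above the reactant at its lowest located minimum at B3LYP-D3(BJ)/def2-SVP in the gas phase for the cyclobutyl member, 39.7 kcal/mol, is lower than that for the 1,3-dioxolan-2-yl member, 41.4 kcal/mol.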